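`FC(F)(F)[C:7](=[CH2:9])[CH-:8][N+:2]#[C:6]c1ccc(Cl)cc1`

Start at the reactant end, an open chain with every bond as drawn on the left. C9 is a methylene end, double-bonded to C7. C7 carries the trifluoromethyl group and is joined to C8. C8 has one hydrogen and the formal negative charge, and it is bonded to N2, which has the formal positive charge. N2 is triple-bonded to C6, and C6 carries the chlorophenyl group, with the chlorine para to C6 on that ring. The step as drawn: `FC(F)(F)[C:7](=[CH2:9])[CH-:8][N+:2]#[C:6]c1ccc(Cl)cc1>>FC(F)(F)[C:7]1=[CH:8][N:2]=[C:6](c2ccc(Cl)cc2)[CH2:9]1`.

The step drawn here, read from left to right, is a 1,5-electrocyclisation of a C-vinyl nitrile ylide.

Now read the two sides against each other. C6-C9 is the one new bond, and it links the two ends of the chain. The product has a five-membered ring that carries the trifluoromethyl group and the chlorophenyl group, and neither formal charge remains. C7-C9 drops to a single bond. C8-C7 rises to a double bond. C6-N2 is drawn triple on the left and double on the right. The drawing settles all of that. It leaves open where the energy peaks and how far the bond change has come at that point, so the path has to be walked from the reactant end on.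

Conventions for these notes: here the level is B3LYP-D3(BJ)/def2-SVP in the gas phase, energies are told in electronic energy and a barrier is measured from the minimum at the reactant end of the path, save where something else is named. Also, the bond orders are of Wiberg's kind, in the IAO basis and the charges are IAO charges. Overall, the path runs in one stage.

Where does the transition state lie? The transition state lies at 32% of the stretch of the path in which the bonds change. Now C6 and C9: once 32% of the stretch of the path in which the bonds change lies behind, the electronic energy at B3LYP-D3(BJ)/def2-SVP in the gas phase has come to 11.5 kcal/mol above the minimum at the reactant end of the path; C6-C9 measures 2.45 Å (bond order 0.33).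

How high is the barrier? The climb comes out as a barrier that comes to 11.5 kcal/mol above the minimum at the reactant end of the path, in electronic energy at B3LYP-D3(BJ)/def2-SVP in the gas phase. Beside it stands a barrier that comes to 9.5 kcal/mol above the minimum at the reactant end of the path, in electronic energy at ωB97M-V/def2-TZVP//B3LYP-D3(BJ)/def2-SVP in the gas phase.

How far has the bond change come at the transition state? Judged by how far the bond change has come at the transition state, 25% (under 40% early, over 60% late), the transition state is early; the per cent of the stretch says where it lies on the way, which is another measure.

And where on the stretch is C6-C9 at the midpoint of its change? C6-C9 has made half of its change by 51% of the stretch of the path in which the bonds change.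

Then back to C6 and C9: once 96% of the stretch of the path in which the bonds change lies behind, the electronic energy at B3LYP-D3(BJ)/def2-SVP in the gas phase has come to 25.5 kcal/mol below the minimum at the reactant end of the path; C6-C9 measures 1.68 Å (bond order 0.95).

Still to come: from the point at 96% of that stretch the energy has 18.8 kcal/mol yet to fall to the minimum at the product end of the path. The step as a whole comes with a reaction energy of -44.3 kcal/mol between the minima at the two ends of the path, in electronic energy at B3LYP-D3(BJ)/def2-SVP in the gas phase. B3LYP-D3(BJ)/def2-SVP puts this step's reaction energy too high: on the same geometries ωB97M-V/def2-TZVP gives -52.2 kcal/mol.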